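Study notes, reading the drawing before anything else: `Clc1ccc([N:5]=[N+:9]=[N-:1])cc1.CN(C)[CH:6]=[CH2:2]>>CN(C)[C@H:6]1[N:5](c2ccc(Cl)cc2)[N:9]=[N:1][CH2:2]1`. N5 carries the chlorophenyl ring, with the chlorine opposite N5 on that ring, N1 at the open end of the azide chain carries no substituent, and N9 sits between them. On the alkene, the dimethylamino group sits on C6, and C2 is a plain methylene end.

As drawn, from left to right, this step is a 1,3-dipolar cycloaddition of an azide to an alkene. Partner A is `[N-:1]=[N+:9]=[N:5]c1ccc(Cl)cc1`, which bears N1, N5 and N9, and partner B is `[CH2:2]=[CH:6]N(C)C`, which bears C2 and C6.

Two bonds form, N5-C6 and N1-C2, and the product holds a ring of five atoms. C6-C2 drops to a single bond, and N5-N9 drops to a single bond as well. The nitrogen with the aryl ring ends up on the carbon with the amino group. Open points: do the new bonds close in one stretch of path, or does an intermediate sit between them? Which of the two comes into being ahead of the other? Which partner hands over electrons, and what does bending each partner cost?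

The path runs in one stage. The optimised geometry has N5-C6 at 2.50 Å and N1-C2 at 1.95 Å at the transition state. It carries a single imaginary frequency of 310i cm-1, and of the stretching of the two forming bonds in the imaginary mode, N1-C2 makes up 89%.

Note on conventions: the charges are IAO charges and the bond orders are of Wiberg's kind, in the IAO basis, at B3LYP-D3(BJ)/def2-SVP. How far has each new bond come? N5-C6 has made 16% of its change in bond order at the transition state, while N1-C2 has made 49% of its change in bond order. Along the path N1-C2 changes before N5-C6. And the place of the saddle point between the two ends? The transition state is early, and the two forming bonds have made 33% of their change in bond order on average at the transition state.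

Now the electrons: partner B has given up 0.35 e of charge at the transition state. On the orbital side, the gap from the HOMO of partner A to the LUMO of partner B at B3LYP-D3(BJ)/def2-SVP, 7.5 eV, is larger than the gap from the HOMO of partner B to the LUMO of partner A at B3LYP-D3(BJ)/def2-SVP, 3.9 eV.

Energies next. Here the level is M06-2X/def2-TZVP//B3LYP-D3(BJ)/def2-SVP in the gas phase, energies are told in electronic energy and a barrier is measured from the complex of the two partners, save where something else is named. What does the bending cost? The electronic distortion energy of partner A at B3LYP-D3(BJ)/def2-SVP in the gas phase, 24.9 kcal/mol, is larger than that of partner B, 6.4 kcal/mol. Between the two bent partners the calculation finds an electronic interaction energy of -25.0 kcal/mol between the two distorted partners at the transition state at B3LYP-D3(BJ)/def2-SVP in the gas phase.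

How high is the step? It comes out with a 21.8 kcal/mol barrier at M06-2X/def2-TZVP//B3LYP-D3(BJ)/def2-SVP in the gas phase, in electronic energy, above the complex of the two partners. And where does it end? The path finishes with a -18.3 kcal/mol reaction energy at M06-2X/def2-TZVP//B3LYP-D3(BJ)/def2-SVP in the gas phase, in electronic energy, between the minima at the two ends of the path.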